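`CCC[C:6](=O)[O:7]/[CH:3]=[CH:2]\[CH:8]=[N:5]\C>>CCC[C:6](=O)[N:5](C)/[CH:8]=[CH:2]\[CH:3]=[O:7]`

`C[Si](C)(C)C[C:6](=O)[O:7]/[CH:3]=[CH:2]\[CH:8]=[N:5]\C>>C[Si](C)(C)C[C:6](=O)[N:5](C)/[CH:8]=[CH:2]\[CH:3]=[O:7]`

Each of the two reactions drawn here, read from left to right, is a 1,5-shift of an acyl group from oxygen to nitrogen.

Both reactions share one backbone. The acyl carbon C6, double-bonded to its carbonyl oxygen, is joined through O7 to C3, and a chain runs from C3 through C2 and C8 to the imine nitrogen N5, which bears a methyl group. Each reactant is an enol ester with an imine carbon, C8, attached to the alkene carbon C2. In the same step the new bond N5-C6 forms and O7-C6 breaks, so the acyl group passes from O7 to N5. Along the chain, C2-C3 drops to a single bond, C8-C2 rises to a double bond, N5-C8 drops to a single bond, and C3-O7 rises to a double bond. The one group that differs stands directly on C6, an atom that gains one bond and loses another. In the propyl member it is a straight chain of three carbons; in the (trimethylsilyl)methyl member it is a methylene carbon bonded to a silicon atom with three methyl groups. Each product is an amide in which N5 bears the methyl group, the acyl group and C8, and O7 ends the chain as the oxygen of an aldehyde.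

Which barrier is the lower is said only for gaps over 1.0 kcal/mol; the kind of energy and the medium stay the same throughout: electronic energy, in the gas phase; for either member a barrier is the height above the reactant at its lowest located minimum; both levels use one set of geometries, optimised at B3LYP-D3(BJ)/def2-SVP. At B3LYP-D3(BJ)/def2-SVP the barrier is 12.8 kcal/mol for the propyl member and 13.7 kcal/mol for the (trimethylsilyl)methyl member: 0.9 kcal/mol apart, and so too close to call. At ωB97M-V/def2-TZVP the calculation gives 15.3 kcal/mol for the propyl member and 16.7 kcal/mol for the (trimethylsilyl)methyl member: the two lie 1.4 kcal/mol apart, and the propyl member has the lower barrier. The propyl member's barrier moves by +2.5 kcal/mol from B3LYP-D3(BJ)/def2-SVP to ωB97M-V/def2-TZVP, the (trimethylsilyl)methyl member's by +3.0 kcal/mol; taken as the (trimethylsilyl)methyl member's barrier less the propyl member's, the gap is +0.9 kcal/mol at B3LYP-D3(BJ)/def2-SVP and +1.4 kcal/mol at ωB97M-V/def2-TZVP, a move of 0.5 kcal/mol. With 171 pairs of 150 reactions of this class counted, the median size of a barrier's move is 2.8 kcal/mol, that of a gap's move 0.5 kcal/mol; 1.2 kcal/mol or less is the move of eight gaps in ten; of the 104 pairs whose gap is called at B3LYP-D3(BJ)/def2-SVP, the order at ωB97M-V/def2-TZVP is the same in 94, the reverse in none and too close to call in 10; the count takes in this pair too. For a further pair of this class, take the gap at B3LYP-D3(BJ)/def2-SVP as the estimate of the gap at ωB97M-V/def2-TZVP, usually to within 1.2 kcal/mol; the barriers themselves move at least twice as far: 2.8 kcal/mol in the median against 0.5 kcal/mol; none of these numbers says how accurate either level is. Worked on this pair: a move of 0.5 kcal/mol, within the allowance of 1.2 kcal/mol; and an order that cannot be called at B3LYP-D3(BJ)/def2-SVP is called at ωB97M-V/def2-TZVP: the lower barrier is the propyl member's.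

How often such an estimate holds was counted on some computed cases of the class; for further cases it may hold less often.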